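The forecaster saw the structures of the two molecules, the bonds that change, the level of theory and the medium. It saw no number from the calculation. Here is the reaction it looked at: `COC(=O)[CH:1]=[N+:9]=[N-:6].COC(=O)C[C:3]#[C:5]C>>COC(=O)C[C:3]1=[C:5](C)[N:6]=[N:9][C@@H:1]1C(=O)OC`.

The step drawn here, read from left to right, is a 1,3-dipolar cycloaddition of a diazo compound to an alkyne.

Partner A is `COC(=O)[CH:1]=[N+:9]=[N-:6]`, which bears C1, N6 and N9, and partner B is `C[C:5]#[C:3]CC(=O)OC`, which bears C3 and C5. Partner B carries a methyl group on C5 and a methylene group on C3, and that methylene bears an ester group. Partner A carries its ester group on C1. Two bonds form, C1-C3 and N6-C5, and a ring of five atoms closes from C1, C3, C5, N6 and N9. C1-N9 drops to a single bond, and C3-C5 drops to a double bond. The drawing leaves three things open: the height of the barrier, the length of each forming bond at the transition state, and the place of that transition state on the path.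

How high should the climb be? The forecaster judged the alkyne to be an unactivated internal triple bond. It reasoned that the loss of the linear alkyne geometry and the need to bend the diazo unit would raise the barrier. The forecaster concluded with a single figure for the barrier above the complex of the two partners.

How long should the forming bonds be? The forecaster thought that C1 would be the nucleophilic end and that N6 would be the weaker end. It reasoned that the methyl group on C5 would impede the approach of N6. It expected a distinctly shorter C1-C3 than N6-C5 at the transition state.

Where should the transition state lie? The forecaster assumed that the step would release energy without being strongly exothermic. It pictured forming bonds that would still be long and an alkyne that would be only partly bent. It concluded that the transition state would be central.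

The energies come next. The setting, unless another is named: electronic energy, ωB97M-V/def2-TZVP//B3LYP-D3(BJ)/def2-SVP, the gas phase, with a barrier measured from the complex of the two partners. From the separated molecules, the calculation reaches a barrier of 12.9 kcal/mol at B3LYP-D3(BJ)/def2-SVP in the gas phase, in electronic energy, above the separated molecules. Above the complex, the climb comes out as a barrier of 27.0 kcal/mol at ωB97M-V/def2-TZVP//B3LYP-D3(BJ)/def2-SVP in the gas phase, in electronic energy, above the complex of the two partners. The blind forecast of 22.0 kcal/mol for the barrier in electronic energy above the complex of the two partners at ωB97M-V/def2-TZVP//B3LYP-D3(BJ)/def2-SVP in the gas phase turned out 5.0 kcal/mol too low.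

Beyond the saddle point, the path ends at a -43.0 kcal/mol reaction energy at ωB97M-V/def2-TZVP//B3LYP-D3(BJ)/def2-SVP in the gas phase, in electronic energy, between the minima at the two ends of the path. At this level, the step is more exothermic than the forecaster assumed. The path runs in one stage, with a single imaginary frequency of 464i cm-1 at the saddle point.

What does it cost to bring each partner into its shape at the saddle point? The electronic distortion energy of partner B at B3LYP-D3(BJ)/def2-SVP in the gas phase, 12.8 kcal/mol, is smaller than that of partner A, 22.0 kcal/mol. Set against that distortion stands an electronic interaction energy of -22.0 kcal/mol between the two distorted partners at the transition state at B3LYP-D3(BJ)/def2-SVP in the gas phase.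

Which frontier orbitals lie closest? Partner A has the HOMO of partner A at -6.8 eV at B3LYP-D3(BJ)/def2-SVP and the LUMO of partner A at -2.0 eV at B3LYP-D3(BJ)/def2-SVP. Partner B has the HOMO of partner B at -6.9 eV at B3LYP-D3(BJ)/def2-SVP and the LUMO of partner B at 0.2 eV at B3LYP-D3(BJ)/def2-SVP. The gap from the HOMO of partner B to the LUMO of partner A at B3LYP-D3(BJ)/def2-SVP, 4.9 eV, is smaller than the gap from the HOMO of partner A to the LUMO of partner B at B3LYP-D3(BJ)/def2-SVP, 7.0 eV.

Now the geometry of the saddle point, one forming bond at a time. The optimised structure has a C1-C3 distance of 2.24 Å at the transition state. The forecast of 2.20 Å for C1-C3 turned out 0.04 Å too short, which counts as a hit. For the other forming bond, the same structure shows an N6-C5 distance of 2.24 Å. The forecast of 2.50 Å for N6-C5 turned out 0.26 Å too long. C1-C3 makes up 57% of the stretching of the two forming bonds in the imaginary mode, and N6-C5 makes up 43% of the stretching of the two forming bonds in the imaginary mode. The product end of the path has a C1-C3 distance of 1.49 Å at the product end of the path and an N6-C5 distance of 1.43 Å.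

How far has the reaction come at the saddle point? Bond orders are Wiberg bond orders in the IAO basis and charges are IAO charges, at B3LYP-D3(BJ)/def2-SVP. The forming bonds stand at a C1-C3 bond order of 0.30 at the transition state and an N6-C5 bond order of 0.29. The bonds already present in the partners show a C1-N9 bond order of 1.25, a C3-C5 bond order of 2.46 and an N9-N6 bond order of 2.29. C1-C3 stands at 29% of its change in bond order, and N6-C5 stands at 27% of its change in bond order. The two forming bonds have made 28% of their change in bond order on average. The blind forecast that the transition state would be central does not hold: the transition state is early.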